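Look at the drawing: `F/[CH:5]=[CH:4]/[CH:3]=[CH2:7].c1cc(C[CH:2]=[O:1])ccn1>>F[C@H:5]1[CH:4]=[CH:3][CH2:7][O:1][C@@H:2]1Cc1ccncc1`. Fluorine sits on C5, at one end of the diene, and C7 at the other end is a plain methylene end. On the aldehyde partner, C2 carries one hydrogen, the oxygen O1 and a methylene link to a pyridine ring.

Two bonds form, C5-C2 and C7-O1. The carbon bearing fluorine is joined to the aldehyde carbon and the methylene end to the oxygen, so a new ring of six atoms closes, with oxygen in it. C2-O1 drops to a single bond, C5-C4 and C3-C7 each drop to a single bond, and C4-C3 rises to a double bond. The step drawn here, read from left to right, is a hetero-Diels-Alder reaction of a diene with a heterodienophile. In the calculation the transition state is exo, with the reacting atoms in a ring of six atoms.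

Anyone planning this step wants one number: how high is the barrier? And when two people quote different numbers for one saddle point, what is each of them counting? Energies are given in electronic energy at ωB97M-V/def2-TZVP//B3LYP-D3(BJ)/def2-SVP in the gas phase and a barrier is counted from the separated molecules, unless something else is named. For this pair the calculation gives a barrier of 24.5 kcal/mol at ωB97M-V/def2-TZVP//B3LYP-D3(BJ)/def2-SVP in the gas phase, in electronic energy, above the separated molecules.

Bare electronic energy is the place to start. Zero-point energy is the vibrational energy a molecule keeps even at absolute zero. With that term the saddle point stands at a barrier of 26.8 kcal/mol at ωB97M-V/def2-TZVP//B3LYP-D3(BJ)/def2-SVP in the gas phase, in electronic energy with zero-point energy, above the separated molecules. Enthalpy is the next kind, and it gives a barrier of 25.7 kcal/mol at ωB97M-V/def2-TZVP//B3LYP-D3(BJ)/def2-SVP in the gas phase, in enthalpy, above the separated molecules. Free energy comes next, with a barrier of 40.6 kcal/mol at ωB97M-V/def2-TZVP//B3LYP-D3(BJ)/def2-SVP in the gas phase, in free energy (harmonic, 1 atm), above the separated molecules. The treatment of low modes changes the entry again, to a barrier of 41.3 kcal/mol at ωB97M-V/def2-TZVP//B3LYP-D3(BJ)/def2-SVP in the gas phase, in free energy (low modes after Grimme, 1 atm), above the separated molecules. A switch of standard state gives a barrier of 38.7 kcal/mol at ωB97M-V/def2-TZVP//B3LYP-D3(BJ)/def2-SVP in the gas phase, in free energy (harmonic, 1 M), above the separated molecules. The low-mode treatment at that standard state comes to a barrier of 39.4 kcal/mol at ωB97M-V/def2-TZVP//B3LYP-D3(BJ)/def2-SVP in the gas phase, in free energy (low modes after Grimme, 1 M), above the separated molecules.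

All of those count from the separated molecules. The two partners also form a complex at the reactant end of the path, and that minimum is a starting point of its own. That zero gives a barrier of 27.2 kcal/mol at ωB97M-V/def2-TZVP//B3LYP-D3(BJ)/def2-SVP in the gas phase, in electronic energy, above the complex of the two partners. In free energy the same zero gives a barrier of 31.2 kcal/mol at ωB97M-V/def2-TZVP//B3LYP-D3(BJ)/def2-SVP in the gas phase, in free energy (low modes after Grimme, 1 atm), above the complex of the two partners.

How far apart do the two zeros lie? Counted from the complex of the two partners the barrier in electronic energy at B3LYP-D3(BJ)/def2-SVP in the gas phase is 5.2 kcal/mol higher than counted from the separated molecules. One caution: in a basis of this size each partner borrows the other's basis functions once the two are close, which lowers the complex and the transition state by a few kcal/mol against the separated molecules (basis-set superposition).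

Where does the step lead? The step has a reaction energy of -27.4 kcal/mol at ωB97M-V/def2-TZVP//B3LYP-D3(BJ)/def2-SVP in the gas phase, in electronic energy, between the minima at the two ends of the path. The path shows a reaction energy of -23.6 kcal/mol at B3LYP-D3(BJ)/def2-SVP in the gas phase, in electronic energy, between the minima at the two ends of the path.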